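Question: for the step `[H]/N=[C:5](\C)[C:6](=C)[N:3]=[CH2:4]>>[H]/N=[C:5](\C)[N+:3](=[CH2:4])[C-:6]=C`, follow the path from the reactant end to the product end and say where the transition state lies, what the barrier is, and how the two skeletal bonds change.

Two bonds carry this step. C5-N3 forms, and C6-C5 breaks. In the reactant `[H]/N=[C:5](\C)[C:6](=C)[N:3]=[CH2:4]` the imine carbon C5 bears a methyl group and an imino nitrogen with its hydrogen, and it is joined to C6. C6 in turn holds a terminal methylene group by a double bond and is bonded to N3, which is doubly bonded to the methylene carbon C4. In the product `[H]/N=[C:5](\C)[N+:3](=[CH2:4])[C-:6]=C` the whole group on C5 has left C6 and sits on N3. N3 now has three neighbours, C4, C5 and C6, and is drawn with a positive formal charge, while C6 is drawn with a negative one and keeps its methylene group. C5 passes from one atom to that atom's direct neighbour, so the three reacting atoms N3, C5 and C6 make up a ring of three atoms at the transition state.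

Three things are open. How high is the top of the path? Where in the stretch of bond change does it lie? Do the two bonds change in one go or in separate stages?

Two conventions are needed at this point. For the energies, unless something else is named, an energy here is an electronic energy at B3LYP-D3(BJ)/def2-SVP in the gas phase, and a barrier is counted from the minimum at the reactant end of the path. For the bonds, by bond order is meant the Wiberg bond order in the IAO basis.

The place to look at the beginning of the stretch is the distance from C5 to N3, set against the bond that still ties C5 to C6. The calculation gives that at 1% of the stretch of the path in which the bonds change the electronic energy at B3LYP-D3(BJ)/def2-SVP in the gas phase is 17.4 kcal/mol above the minimum at the reactant end of the path, with C5-N3 at 2.19 Å (bond order 0.03), C6-C5 at 1.53 Å (0.93).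

Next comes the top of the path. The calculation gives a barrier of 75.6 kcal/mol in electronic energy above the minimum at the reactant end of the path at B3LYP-D3(BJ)/def2-SVP in the gas phase, and beside it a barrier of 80.3 kcal/mol in electronic energy above the minimum at the reactant end of the path at ωB97M-V/def2-TZVP//B3LYP-D3(BJ)/def2-SVP in the gas phase. As to its place, the transition state comes at 64% of the stretch of the path in which the bonds change, and judged by how far the bond changes have come, the transition state is late.

How are the two bond changes spread over the stretch? According to the calculation, along the path the bonds change in one stage. For each bond the midpoint of its own change can be named: C5-N3 is half changed at 54% of the stretch of the path in which the bonds change, and C6-C5 is half changed at 62% of that stretch.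

What remains is the product side of the top, where the same two distances around C5 are the ones to read. There the calculation gives that at 74% of the stretch of the path in which the bonds change the electronic energy at B3LYP-D3(BJ)/def2-SVP in the gas phase is 72.8 kcal/mol above the minimum at the reactant end of the path, with C5-N3 at 1.53 Å (bond order 0.79), C6-C5 at 1.92 Å (0.30).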